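Which bonds change in this step, and how high is its barrier?

Start with the ring in which the bonds change: in `COC(=O)[N-:3]/[N+:9](C)=[N:6]/C.C1C[CH:2]=[CH:8]O1>>COC(=O)[N:3]1[N:9](C)[N:6](C)[C@@H:2]2CCO[C@H:8]12`, the transition state is exo, and its ring of five reacting atoms is N3, N9, N6, C2 and C8. Three of those atoms form the nitrogen chain of `C/[N:6]=[N+:9](\C)[N-:3]C(=O)OC`. N3, at one end, carries the methoxycarbonyl group and a negative formal charge. N9, in the middle, carries a methyl group and a positive formal charge. N6, at the other end, carries the second methyl group and is drawn with a double bond to N9.

The other two atoms belong to `[CH:2]1=[CH:8]OCC1`, a five-membered ring with one oxygen in it, whose only double bond is C2-C8. C8 is the carbon of that double bond joined to the ring oxygen, and C2 is the one joined to a ring methylene.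

Now walk along the chain. It has two ends, N3 and N6, and the double bond has two carbons, so each end can reach one carbon. Which end goes to which carbon can be read off the product, `COC(=O)[N:3]1[C@H:8]2OCC[C@H:2]2[N:6](C)[N:9]1C`: N6 is bonded to C2, and N3 is bonded to C8. So N6-C2 forms and N3-C8 forms, in the same step. N6-N9 drops to a single bond, and C2-C8 drops to a single bond. N9-N3 is drawn as a single bond on both sides.

Look at the nitrogens in the product as drawn: each one has three single bonds and no formal charge. The product holds two five-membered rings that share C2-C8, one with the oxygen and one with the three nitrogens. C8 is bonded to both the ring oxygen and N3.

Those are the structures; now for the height of the saddle point.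

Energies are electronic, at B3LYP-D3(BJ)/def2-SVP; the barrier is counted from the complex of the two partners; each number in a solvent rests on single points at the gas-phase geometries and is set against the gas phase; 0.5 kcal/mol or less counts as about the same. For this step the calculation arrives at a barrier of 13.7 kcal/mol in the gas phase. With the conductor-like model, acetonitrile raises the barrier by 0.9 kcal/mol; toluene raises it by 0.4 kcal/mol: the second counts as about the same as in the gas phase. With SMD, acetonitrile raises the barrier by 1.0 kcal/mol; toluene lowers it by 0.1 kcal/mol: the second counts as about the same as in the gas phase. Which of the two continuum models is used, the conductor-like one or SMD, moves the barrier by no more than 0.5 kcal/mol for either solvent. By charge is meant the IAO charge. The labelled atoms are N3, N9 and N6 of the nitrogen chain and C2 and C8 of the drawn double bond, and at them N6-C2 forms, N3-C8 forms, N6-N9 drops to a single bond and C2-C8 drops to a single bond. The labelled atoms bear 0.18 e less charge, whatever its sign, at the transition state than at the reactant end of the path. Of every 100 steps computed alike whose labelled atoms bear over 0.10 e less charge, signs aside, at the transition state, acetonitrile in the conductor-like model lowers the barrier in 31, leaves it about the same in 35 and raises it in 34: this step is one of the 34 with the higher barrier; in SMD acetonitrile raises this step's barrier.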